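A: Take `COC/[CH:5]=[CH:7]/[CH:8]=[CH:2]\[CH:1]=[C:4]=O>>COC[C@H:5]1[CH:7]=[CH:8][CH:2]=[CH:1][C:4]1=O`. C5 carries the methoxymethyl group and one hydrogen. C4, at the other end of the chain, is the ketene carbon, bears its oxygen and has no hydrogen. C7, C8, C2 and C1 each carry one hydrogen and no other group.

B: Which bonds have to change to get from the left side to the right?

A: C4-C5 forms, and the product is a six-membered ring. C4-C1, C2-C8 and C7-C5 each drop to a single bond. C1-C2 and C8-C7 each rise to a double bond. The oxygen stays on C4, which ends up as the ring ketone carbon, and C5 keeps its methoxymethyl group and its hydrogen.

A: The step drawn here, read from left to right, is a six-electron ring closure of a dienylketene to a cyclohexa-2,4-dienone.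

B: Where do the structures come from?

A: The saddle point and the minima on both sides were optimised at B3LYP-D3(BJ)/def2-SVP. Every other level here is a single point on those structures.

B: Then two questions are open. How high is the barrier at the level of the geometry, and how far does the number differ from one level to the next?

A: To fix the terms, what follows is electronic energy at B3LYP-D3(BJ)/def2-SVP in the gas phase wherever nothing else is named, with each barrier counted from the reactant at its lowest located minimum. The calculation assigns the step a barrier of 9.1 kcal/mol in electronic energy above the reactant at its lowest located minimum at B3LYP-D3(BJ)/def2-SVP in the gas phase.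

B: And M06-2X/6-31G(d)?

A: That single point yields a barrier of 10.5 kcal/mol in electronic energy above the reactant at its lowest located minimum at M06-2X/6-31G(d)//B3LYP-D3(BJ)/def2-SVP in the gas phase.

B: What about ωB97X-D/def2-SVP?

A: There the step has a barrier of 10.9 kcal/mol in electronic energy above the reactant at its lowest located minimum at ωB97X-D/def2-SVP//B3LYP-D3(BJ)/def2-SVP in the gas phase.

B: Two single points remain.

A: The first of those single points comes out at a barrier of 9.8 kcal/mol in electronic energy above the reactant at its lowest located minimum at PBE0-D3(BJ)/def2-TZVP//B3LYP-D3(BJ)/def2-SVP in the gas phase. The second comes out at a barrier of 11.8 kcal/mol in electronic energy above the reactant at its lowest located minimum at ωB97M-V/def2-TZVP//B3LYP-D3(BJ)/def2-SVP in the gas phase.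

B: Now the reaction energies, in the same order of levels. What lies between the open chain and the ring?

A: The geometry's own level has a reaction energy of -24.5 kcal/mol in electronic energy between the separate, relaxed molecules of the two sides at B3LYP-D3(BJ)/def2-SVP in the gas phase. Next comes a reaction energy of -27.6 kcal/mol in electronic energy between the separate, relaxed molecules of the two sides at M06-2X/6-31G(d)//B3LYP-D3(BJ)/def2-SVP in the gas phase. After that stands a reaction energy of -28.3 kcal/mol in electronic energy between the separate, relaxed molecules of the two sides at ωB97X-D/def2-SVP//B3LYP-D3(BJ)/def2-SVP in the gas phase. The two remaining levels have a reaction energy of -25.1 kcal/mol in electronic energy between the separate, relaxed molecules of the two sides at PBE0-D3(BJ)/def2-TZVP//B3LYP-D3(BJ)/def2-SVP in the gas phase, and then a reaction energy of -25.6 kcal/mol in electronic energy between the separate, relaxed molecules of the two sides at ωB97M-V/def2-TZVP//B3LYP-D3(BJ)/def2-SVP in the gas phase.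

B: Back to the saddle point. What is the shift of each barrier against the level of the geometry?

A: Set against B3LYP-D3(BJ)/def2-SVP, M06-2X/6-31G(d)//B3LYP-D3(BJ)/def2-SVP raises the barrier, counted from the reactant at its lowest located minimum, by 1.4 kcal/mol, both in electronic energy in the gas phase.

B: The next one?

A: Set against B3LYP-D3(BJ)/def2-SVP, ωB97X-D/def2-SVP//B3LYP-D3(BJ)/def2-SVP raises the barrier, counted from the reactant at its lowest located minimum, by 1.8 kcal/mol, both in electronic energy in the gas phase.

B: And the last two?

A: Set against B3LYP-D3(BJ)/def2-SVP, PBE0-D3(BJ)/def2-TZVP//B3LYP-D3(BJ)/def2-SVP moves the barrier, counted from the reactant at its lowest located minimum, by 0.7 kcal/mol, which counts as about the same, both in electronic energy in the gas phase. Finally, set against B3LYP-D3(BJ)/def2-SVP, ωB97M-V/def2-TZVP//B3LYP-D3(BJ)/def2-SVP raises the barrier, counted from the reactant at its lowest located minimum, by 2.7 kcal/mol, both in electronic energy in the gas phase.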